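How far along its path does the saddle point of this step lie, and does the step go with its class?

Let us begin at the reactant end of the path, before any bond has started to change, with one molecule in hand: `CCOC(=O)C1=C(C)COC(=O)C1`. The step as drawn is `CCOC(=O)[C:7]1=[C:9](C)[CH2:3][O:5][C:1](=O)[CH2:6]1>>CCOC(=O)[C:7]([C:9](C)=[CH2:3])=[CH2:6].O=[C:1]=[O:5]`. The step drawn here, read from left to right, is a retro-hetero-Diels-Alder loss of carbon dioxide from a 3,6-dihydro-2-pyranone to a diene.

Take the reactant atom by atom. Its ring has six members: going round, they are C7, C9, C3, O5, C1 and C6, and then back to C7. C7 and C9 share the one carbon-carbon double bond of the ring. C7 carries an ethyl ester group outside the ring, and C9 carries a methyl group. C3 is a methylene carbon, joined to C9 on one side and to the ring oxygen O5 on the other. C1 is a carbonyl carbon: it holds O5 in the ring and another oxygen, doubly bound, outside it. C6 is a further methylene carbon, standing between C1 and C7.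

Now look at what has to happen to reach the right-hand side. The ring opens at two places. C6-C1 breaks, and C3-O5 breaks. No new bond appears between atoms that were apart in the reactant, so as drawn two bonds break and none forms.

The remaining change is a shift of bond order along the atoms that stay joined. C6-C7 rises to a double bond. C9-C3 rises to a double bond. C7-C9 drops to a single bond. O5-C1 rises to a double bond.

Now follow each fragment. C1 leaves with O5 and its carbonyl oxygen, and those three atoms make the carbon dioxide `O=C=O`. The four carbons C6, C7, C9 and C3 stay joined as a chain and make the diene `[CH2:3]=[C:9](C)[C:7](=[CH2:6])C(=O)OCC`. In it, C6 and C3 are the two methylene ends. The ester group stays on C7 and the methyl group stays on C9, so each inner carbon of the diene bears one group and each end carbon bears two hydrogens.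

The two bonds that break are of different kinds. C6-C1 joins carbon to carbon, and its C6 end stands next to the ester-bearing C7. C3-O5 joins carbon to oxygen, and its C3 end stands next to the methyl-bearing C9. The question for the path is how far these two bonds have come at the saddle point, and where that stands among steps of the same class.

Counted from the minimum at the reactant end of the path, the energies are electronic, at B3LYP-D3(BJ)/def2-SVP in the gas phase; how far a bond has come is measured by the share made of its change in Wiberg bond order from end to end of the path. The barrier comes to 44.6 kcal/mol, the reaction energy to +1.2 kcal/mol. The saddle point has C6-C1 at 1.77 Å (bond order 0.60) and C3-O5 at 2.19 Å (bond order 0.28). At the saddle point the two breaking bonds have come 54% of their way on the mean; its class, 409 steps computed alike, has a median of 53%, with eight of ten from 50% to 56%: this step lies inside that span. Of these steps the half with a reaction energy of -0.4 kcal/mol or under has its saddle points at a median of 53%, the other half at 54%: within a point of each other: in this class the two halves do not part; this step is of the half with the higher reaction energies. Its class beside two others computed alike, in the order of their median reaction energies; each gives that median and the median of how far the bonds have come at the saddle points: 258 steps of the kind a 1,3-dipolar cycloaddition of an azomethine ylide to an alkene: -43.0 kcal/mol, 27%; 37 steps of the kind a transfer of two hydrogens from formic acid to an imine, drawn as one step: -17.3 kcal/mol, 50%; this step's own class, 409 steps: -0.4 kcal/mol, 53%. In 0 of every 100 steps of this step's class the bond that stands in C6-C1's place is further along at the saddle point than the one in C3-O5's, in 100 the other way round; in 0 the two are level or no call can be made; in this step C3-O5 is the further along. On a next step of this step's class allow for 3 points to either side of the class's median: eight of ten or more of its steps lie within that.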